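`[H]/N=[C:7]([C:9](C)=[NH:5])/[C:3](C)=[CH:4]\C`

The reacting atoms form a ring of six: H5, N5, C9, C7, C3 and C4. In the reactant `[H]/N=[C:7]([C:9](C)=[NH:5])/[C:3](C)=[CH:4]\C` five of the six links of this ring are drawn bonds. H5 sits on the imine nitrogen N5, N5 is doubly bonded to C9, C9 is joined by a single bond to the second imine carbon C7, C7 carries the alkenyl carbon C3, and C3 is doubly bonded to C4. The sixth link, between C4 and H5, is the one that the reaction makes. The products are `C[C:9]#[N:5]` and `C[CH2:4][C:3](C)=[C:7]=N`, and the drawn structures tell what has to happen. C4-H5 forms. N5-H5 breaks, and C7-C9 breaks, which cuts the molecule into two fragments. Within the fragments, C9-N5 goes from a double bond to the triple bond of the nitrile, C7-C3 rises to a double bond, and C3-C4 drops to a single bond. One bond forms and two break.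

Three questions are open. Where on the path does the transition state lie? How far have the transfer of H5 and the cleavage of the carbon skeleton each come at that place? How high is the barrier?

Two conventions are needed for what comes next. For the bonding, bond orders are Wiberg bond orders in the IAO basis and charges are IAO charges. For the energies, the level is B3LYP-D3(BJ)/def2-SVP in the gas phase and the energies are given in electronic energy, unless something else is named; a barrier is counted from the minimum at the reactant end of the path.

The walk begins at the reactant end, and the thing to look at there is the gap between C4 and H5 beside the two bonds that are to be given up. In the calculation, 1% into the stretch of the path in which the bonds change, the electronic energy at B3LYP-D3(BJ)/def2-SVP in the gas phase stands at 13.7 kcal/mol above the minimum at the reactant end of the path; C4-H5 is 1.96 Å long (bond order 0.04), N5-H5 is 1.03 Å long (0.86), C7-C9 is 1.61 Å long (0.91).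

The next thing to look at is the place of the saddle point within this stretch. Along the computed path, the transition state lies at 50% of the stretch of the path in which the bonds change, and judged by how far the bond changes have come, the transition state is central. At that place the hydrogen has two partners, N5 and C4. For these two bonds, N5-H5 and C4-H5 are about equally far along at the transition state. The carbon skeleton is set beside the hydrogen transfer in the same way: at the transition state, N5-H5 and C7-C9 are about equally far along. As to the shape of the whole profile, the path runs in one stage.

Now the height. The saddle point stands for a barrier of 48.6 kcal/mol in electronic energy above the minimum at the reactant end of the path at B3LYP-D3(BJ)/def2-SVP in the gas phase. A single-point energy on the same geometries yields a barrier of 54.6 kcal/mol in electronic energy above the minimum at the reactant end of the path at ωB97M-V/def2-TZVP//B3LYP-D3(BJ)/def2-SVP in the gas phase.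

Beyond the saddle point, what remains to be inspected is the distance between the two fragments and the state of the new bond at C4. Close to the product end, 97% into the stretch of the path in which the bonds change, the electronic energy at B3LYP-D3(BJ)/def2-SVP in the gas phase stands at 29.9 kcal/mol above the minimum at the reactant end of the path; C4-H5 is 1.10 Å long (bond order 0.87), N5-H5 is 1.93 Å long (0.05), C7-C9 is 2.53 Å long (0.05).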